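On seeing the structures, the forecaster thought of a reactive and somewhat unstable dipole. The reaction as drawn is `COC(=O)C[C:3]#[N+:9][S-:2].C[CH:5]=[CH2:1]>>COC(=O)C[C:3]1=[N:9][S:2][C@H:5](C)[CH2:1]1`. As drawn, from left to right, this step is a 1,3-dipolar cycloaddition of a nitrile sulfide to an alkene. Partner A is `COC(=O)C[C:3]#[N+:9][S-:2]`, which bears S2, C3 and N9, and partner B is `[CH2:1]=[CH:5]C`, which bears C1 and C5. The product `COC(=O)C[C:3]1=[N:9][S:2][C@H:5](C)[CH2:1]1` holds a five-membered ring. Its ring atoms run C3, N9, S2, C5 and C1. In partner A, C3 carries a methylene group that leads on to the ester group, and N9 stands between C3 and S2. In partner B, C5 carries the methyl group and C1 is the methylene end. Two bonds form, C3-C1 and S2-C5. C1-C5 drops to a single bond, and the drawn triple bond C3-N9 becomes a double bond.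

The forecaster reasoned that sulfur was large and formed long bonds. It expected S2-C5 to be the longer of the two forming bonds at the transition state. The barrier should reflect both the reactive dipole and the unactivated alkene, with no strong match of donor and acceptor expected. The forecaster inferred a figure for the barrier above the complex from these two points. The forecaster expected a strongly exothermic step, since the linear dipole would be consumed and a ring with a carbon-nitrogen double bond would form. It concluded that the transition state should be early, with both forming bonds still long.

The level is ωB97M-V/def2-TZVP//B3LYP-D3(BJ)/def2-SVP in the gas phase and the energies are given in electronic energy, unless something else is named; a barrier is counted from the complex of the two partners. One figure for the saddle point is a barrier of 4.7 kcal/mol in electronic energy above the separated molecules at B3LYP-D3(BJ)/def2-SVP in the gas phase. The calculation also yields a barrier of 15.2 kcal/mol in electronic energy above the complex of the two partners at ωB97M-V/def2-TZVP//B3LYP-D3(BJ)/def2-SVP in the gas phase. The blind forecast of 14.0 kcal/mol for the barrier in electronic energy above the complex of the two partners at ωB97M-V/def2-TZVP//B3LYP-D3(BJ)/def2-SVP in the gas phase came out 1.2 kcal/mol too low, which counts as a hit. For the whole step, the calculation arrives at a reaction energy in electronic energy between the minima at the two ends of the path at ωB97M-V/def2-TZVP//B3LYP-D3(BJ)/def2-SVP in the gas phase that comes to -47.8 kcal/mol. The path has a single stage.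

What does the saddle point cost each partner? Reaching it deforms both of them, and the electronic distortion energy of partner B at B3LYP-D3(BJ)/def2-SVP in the gas phase, 4.4 kcal/mol, is smaller than that of partner A, 14.0 kcal/mol. Set against this distortion is an electronic interaction energy of -13.6 kcal/mol between the two distorted partners at the transition state at B3LYP-D3(BJ)/def2-SVP in the gas phase. On the side of the frontier orbitals, the gap from the HOMO of partner A to the LUMO of partner B at B3LYP-D3(BJ)/def2-SVP, 6.3 eV, and the gap from the HOMO of partner B to the LUMO of partner A at B3LYP-D3(BJ)/def2-SVP, 6.4 eV, are about the same.

How long are the two forming bonds at the saddle point? The product ring has C3-C1 measuring 1.52 Å at the product end of the path, and the saddle point has C3-C1 measuring 2.22 Å at the transition state. The forecast of 2.20 Å for C3-C1 came out 0.02 Å too short, which counts as a hit. In the product, the sulfur end of the ring shows S2-C5 measuring 1.87 Å at the product end of the path, and the optimised saddle point shows S2-C5 measuring 2.86 Å at the transition state. The forecast of 2.50 Å for S2-C5 came out 0.36 Å too short.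

How far have the electrons moved, and how far have the bonds come? By bond order is meant the Wiberg bond order in the IAO basis, by charge the IAO charge, at B3LYP-D3(BJ)/def2-SVP. At the sulfur terminus the calculation has a charge of -0.12 e on S2 at the reactant end of the path and then a charge of -0.03 e on S2 at the transition state. Across the two partners the saddle point carries a net charge of -0.02 e on partner A at the transition state and a net charge of 0.02 e on partner B at the transition state. Within partner A the computed structure has C3-N9 with a bond order of 2.19 at the transition state, and within partner B it has C1-C5 with a bond order of 1.67. The two new bonds stand at C3-C1 with a bond order of 0.28 and S2-C5 with a bond order of 0.22. C3-C1 has covered 28% of the way to its product bond order, and S2-C5 has covered 24% of the way to its product bond order. The two forming bonds have made 26% of their change in bond order on average, with a synchronicity of 0.91 at the transition state. The blind forecast that the transition state would be early holds: this is an early transition state.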